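Picture what the forecaster had on the desk: the two structures, the bonds that change, the level and the medium. It had no number from the calculation, and neither do you yet. Here is the step as drawn: `C[CH2:8][OH:5].CCC[N:4]=[C:7](C)C>>C[CH:8]=[O:5].CCC[NH:4][CH:7](C)C`. As drawn, from left to right, this step is an uncatalysed transfer of two hydrogens from an alcohol to an imine. Partner A is `C[CH2:8][OH:5]`, which bears C8, H5, O5 and H8, and partner B is `CCC[N:4]=[C:7](C)C`, which bears N4 and C7.

What can you read off the drawing? In partner A, C8 carries H8 and O5 carries H5. In partner B, N4 and C7 share a double bond. H8-C7 and H5-N4 form; H8-C8 and O5-H5 break. In the same step C8-O5 rises to a double bond and C7-N4 drops to a single bond.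

So how would you estimate the barrier? The forecaster argued that no acid or metal was there to polarize either partner. It reasoned that the barrier would then be paid almost entirely by breaking a carbon-hydrogen bond and an oxygen-hydrogen bond at once. Bringing two molecules together should cost a good deal of entropy as well. The forecaster judged that these costs would fix the barrier.

And the look of the transition state? The forecaster judged that the step should be close to thermoneutral. It inferred that the transition state would be central, with each hydrogen near the midpoint of its move. The forecaster expected H5-N4 to be noticeably stretched beyond a normal nitrogen-hydrogen bond, and it expected H8-C8 to be stretched beyond its normal length as well.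

Now the calculation. How high is the barrier? Unless something else is named, an energy here is a free energy (harmonic, 1 atm) at ωB97M-V/def2-TZVP on geometries from B3LYP-D3(BJ)/def2-SVP in the gas phase and a barrier is counted from the separated molecules. Begin with the electronic energy: the calculation has a 16.9 kcal/mol barrier in electronic energy above the separated molecules at B3LYP-D3(BJ)/def2-SVP in the gas phase. Keeping the structures of the saddle point and of the minima on both sides as B3LYP-D3(BJ)/def2-SVP gave them, the barrier in free energy (harmonic, 1 atm) above the separated molecules in the gas phase is 28.9 kcal/mol at B3LYP-D3(BJ)/def2-SVP, 38.0 kcal/mol at B3LYP/6-31G(d), 27.9 kcal/mol at PBE0-D3(BJ)/def2-SVP, 32.9 kcal/mol at ωB97X-D/def2-SVP and 39.5 kcal/mol at ωB97M-V/def2-TZVP. The blind forecast of 36.0 kcal/mol for the barrier in free energy (harmonic, 1 atm) above the separated molecules at ωB97M-V/def2-TZVP//B3LYP-D3(BJ)/def2-SVP in the gas phase was 3.5 kcal/mol too low.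

Between the two sides of the arrow stands a -3.2 kcal/mol reaction energy in free energy (harmonic, 1 atm) between the separate, relaxed molecules of the two sides at ωB97M-V/def2-TZVP//B3LYP-D3(BJ)/def2-SVP in the gas phase. How are the partners deformed on the way up? The electronic distortion energy of partner A at B3LYP-D3(BJ)/def2-SVP in the gas phase, 73.7 kcal/mol, is larger than that of partner B, 10.2 kcal/mol. Against this stands an electronic interaction energy of -67.1 kcal/mol between the two distorted partners at the transition state at B3LYP-D3(BJ)/def2-SVP in the gas phase.

Now follow the two moving hydrogens through the geometry. At the nitrogen, the optimised structures give H5-N4 at 1.02 Å at the product end of the path and H5-N4 at 1.10 Å at the transition state. The forecast of 1.30 Å for H5-N4 was 0.20 Å too long. Move to C8. There the structures have H8-C8 at 1.11 Å at the reactant end of the path and H8-C8 at 1.27 Å at the transition state. The forecast of 1.35 Å for H8-C8 was 0.08 Å too long, which counts as a hit. The other two bonds come in with H8-C7 at 1.55 Å and O5-H5 at 1.46 Å.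

And the electrons? By bond order is meant the Wiberg bond order in the IAO basis, by charge the IAO charge, at B3LYP-D3(BJ)/def2-SVP. Partner A has taken up 0.09 e of charge at the transition state, and partner B has given up 0.09 e of charge at the transition state. Look next at the bonds themselves: the bond order of H8-C7 at the transition state, 0.30, is smaller than that of H5-N4, 0.66, and the bond order of H8-C8 at the transition state, 0.60, is larger than that of O5-H5, 0.23.

How far has each bond come? H5-N4 has made 70% of its change in bond order at the transition state, and O5-H5 has made 71% of its change in bond order. For the other pair, H8-C7 has made 33% of its change in bond order, and H8-C8 has made 36% of its change in bond order. Against the guess that each hydrogen would be near the midpoint of its move, H5 lies past that point and H8 short of it. Along the path H8-C8 lags behind H5-N4. On average the four forming and breaking bonds stand at 53% of their change in bond order at the transition state. The blind forecast that the transition state would be central holds: this is a central transition state.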